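On seeing `[CH2:5]=[C:8](O)O` and `[CH3:3][C:1](=O)O`, the forecaster pictured a four-centre rearrangement in which C1, C3, C8 and C5 would close a ring at the transition state. The forecaster reasoned that a saturated methyl carbon shared between two partners in so tight an arrangement would be unfavourable, so that the barrier should be large. It reasoned that the substituents would offer some help. The two hydroxyl groups on C8 were thought to make C5 a good nucleophile toward C1, and they were expected to stabilise positive character on C8. The oxygen atoms on C1 were expected to take up electron density from the incoming carbon. The forecaster judged that the methyl group would migrate as a poorly stabilised unit. The forecaster assumed that the step would release energy, and it reasoned that this should bring the barrier somewhat below the cost of a bare methyl shift. For the geometry, the forecaster expected the breaking bond to be stretched beyond its normal length but not severed. The forming bond to the methyl carbon was expected to be somewhat longer than that. The forecaster concluded that bond making and bond breaking would progress jointly, and that the transition state should therefore be central.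

The drawn structures fix the bookkeeping, written in full as `O[C:8](O)=[CH2:5].O=[C:1](O)[CH3:3]>>O=[C:1](O)[CH2:5][C:8](O)(O)[CH3:3]`. C8-C3 forms, C5-C1 forms and C3-C1 breaks, and the product is one molecule, `CC(O)(O)CC(=O)O`. The reacting atoms form a ring of four atoms at the transition state.

For the geometry of that ring the calculation gives 2.38 Å for C8-C3 and 1.57 Å for C5-C1 and 1.90 Å for C3-C1 at the transition state. A definition is needed for what comes next: by bond order is meant the Wiberg bond order in the IAO basis, by charge the IAO charge, at B3LYP-D3(BJ)/def2-SVP on the data set's geometries. On the bond between the two reactants at the methylene carbon: C5-C1 has made 86% of its change in bond order at the transition state. On the two bonds to the methyl carbon: C3-C1 has made 42% of its change in bond order, and C8-C3 has made 19% of its change in bond order. Bond making and bond breaking are thus less in step than the forecaster expected, with C5-C1 ahead of the breaking bond and C8-C3 behind it. For the ring as a whole, on average the three forming and breaking bonds stand at 49% of their change in bond order. The calculation also gives a C8-C5 bond order of 1.04. The migrating carbon carries a charge of -0.56 e on C3, and its acceptor carries a charge of 0.55 e on C8.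

The question of height remains, and a convention is required for it: barriers are counted from the separate reactants, each as the data set optimised it on its own; unless something else is named they are given in electronic energy, in the gas phase, at B3LYP-D3/TZVP. Bond orders and charges are ours, at B3LYP-D3(BJ)/def2-SVP on the geometries of the RGD1 data set; the energies are that set's own, at B3LYP-D3/TZVP; the set assigned the saddle point to this reaction with a trained classifier, and it reports no path followed from it at a DFT level. With that convention the calculation gives a 62.3 kcal/mol barrier in electronic energy at B3LYP-D3/TZVP in the gas phase (above the separate reactants, each as the data set optimised it on its own). The balance between the two sides comes out as a -36.1 kcal/mol reaction energy in electronic energy at B3LYP-D3/TZVP in the gas phase (between the molecules of the two sides, each as the data set optimised it on its own). For the back reaction the calculation gives a reverse barrier of 98.5 kcal/mol in electronic energy at B3LYP-D3/TZVP in the gas phase (above the product as the data set optimised it on its own).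

The verdicts can now be taken item by item. On the height: the blind forecast of 55.0 kcal/mol for the barrier in electronic energy at B3LYP-D3/TZVP in the gas phase (above the separate reactants, each as the data set optimised it on its own) was 7.3 kcal/mol too low. On the forming bond to the methyl carbon: the blind forecast of 2.20 Å for C8-C3 at the transition state was 0.18 Å too short. On the breaking bond: the forecast of 2.05 Å for C3-C1 was 0.15 Å too long, which counts as a hit. On the position of the saddle point: the blind forecast that the transition state would be central holds: the saddle point is central. A second calculation, at the more reliable ωB97M-V/def2-TZVP//B3LYP-D3(BJ)/def2-SVP and with each molecule at its lowest located minimum, gives this step a forward barrier of 76.0 kcal/mol.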